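`CC(C)=[C:3](N)[CH:8](N)[C-:5]=[NH2+:7]`

Amino groups sit on two of the reacting carbons, C3 and C8, in the reaction `CC(C)=[C:3](N)[CH:8](N)[C-:5]=[NH2+:7]>>CC(C)=[C:3](N)/[C:5]([NH2:7])=[CH:8]/N`. Sorted by what happens to the bonds, this step stands with steps that start from one molecule, from a public data set, recomputed alike, in which likewise a carbon-carbon bond forms, a carbon-carbon bond breaks, a carbon-carbon single bond becomes a double bond and a carbon-nitrogen double bond becomes a single bond. For the class it counts which bonds change and which of them share an atom, nothing else in the molecule; no member has more than 10 non-hydrogen atoms.

The reactant is a neutral molecule with two opposite formal charges on neighbouring atoms: C5 bears the negative charge and is doubly bonded to N7, which bears the positive charge and two hydrogens. C5 has two bonded neighbours, N7 and C8, and carries no hydrogen. C8 is a saturated carbon with one hydrogen, an amino group and single bonds to C3 and C5. C3 is an alkene carbon: besides its amino group and its bond to C8, it has a double bond to a carbon bearing two methyl groups. In the step, C3-C8 breaks and C3-C5 forms. C5-N7 drops to a single bond, and C5-C8 rises to a double bond. At the saddle point, C3, C5 and C8 form a three-membered ring, with N7 outside it. The product is a neutral diene with no formal charges: C5 now bears C3 and an amino group made up of N7 and its two hydrogens, and its new double bond joins it to C8.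

The geometries come from B3LYP-D3(BJ)/def2-SVP; the barriers, electronic energies in the gas phase, count from the minimum at the reactant end of the path. The barrier of this step: 26.0 kcal/mol at M06-2X/def2-TZVP; 27.9 kcal/mol at ωB97M-V/def2-TZVP; the move, +1.9 kcal/mol. That move has a median of +2.1 kcal/mol in its class (137 steps computed alike) and runs from +1.2 kcal/mol to +2.8 kcal/mol in eight of ten: this step lies inside that span. With the median of the class added, the barrier at M06-2X/def2-TZVP met the one at ωB97M-V/def2-TZVP within 0.9 kcal/mol in eight of ten or more of the counted steps; the same sum and allowance serve for a next step computed alike. Taken as it is, this step's barrier at M06-2X/def2-TZVP misses the one at ωB97M-V/def2-TZVP by 1.9 kcal/mol; with the median added it reads 28.1 kcal/mol and misses by 0.2 kcal/mol: within the allowance. This step is itself among the 137 steps counted.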